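Question: for the step `C[C@H]1[NH:9][C@H:8]1[C@H]1CO1>>C[C@H]1[NH2+:9][C-:8]1[C@H]1CO1`, which bonds change between which atoms, and how far does its barrier depend on the kind of calculation? The bonds that change in this step: a hydrogen-nitrogen bond forms and a carbon-hydrogen bond breaks; the members of its class, steps that start from one molecule, drawn from two public data sets and recomputed here, share this pattern. The sorting looks at the changing bonds and at which of them share an atom, at nothing beyond in the molecule; the members hold up to 9 non-hydrogen atoms. N9 is the nitrogen of an aziridine ring and carries one hydrogen. Its ring neighbours are C8 and a carbon that bears a methyl group and one hydrogen. C8 carries H8 and, outside the ring, an oxirane ring, bound through the oxirane carbon that also bears the ring oxygen and one hydrogen; the other oxirane carbon is a methylene. No atom of the reactant carries a formal charge. C8 and N9 are directly bonded, and H8 passes between them: C8-H8 breaks and N9-H8 forms in the same step. New in the product is N9 with two hydrogens and a formal positive charge, beside C8 with a formal negative charge, three bonds to carbon and nitrogen, and no hydrogen. C8 is drawn with a defined configuration in the reactant and with none in the product. Barriers from the minimum at the reactant end of the path, in electronic energy, in the gas phase, on geometries optimised at B3LYP-D3(BJ)/def2-SVP. This step's barrier is 67.1 kcal/mol at M06-2X/def2-TZVP and 64.9 kcal/mol at ωB97M-V/def2-TZVP: it moves by -2.2 kcal/mol. Of its class 223 steps are computed alike: for them that move has a median of -1.2 kcal/mol, and eight of ten lie between -2.5 kcal/mol and 0.0 kcal/mol: this step lies inside that span. A median move of -1.2 kcal/mol is less than the scatter around it: the allowance counts for more than the median; take the barrier at M06-2X/def2-TZVP of a next step computed alike and add the median of its class; the barrier at ωB97M-V/def2-TZVP should lie within 1.3 kcal/mol of that: eight of ten or more of the counted steps lay inside. Left as it stands, this step's 67.1 kcal/mol at M06-2X/def2-TZVP lies 2.2 kcal/mol from its barrier at ωB97M-V/def2-TZVP; once the median is added the distance is 1.0 kcal/mol (the sum: 65.9 kcal/mol): within the allowance. The 223 steps counted include this step.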